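Let us put the step on the board and look at it for a while: `CC(C)[N@H+:7](Cc1cn(-c2cc3c(cc2F)c(=O)c(C(=O)NO)cn3C2CC2)nn1)[C@@:5](Oc1ccccc1)(OC(C)(C)C)[O-:3].[c:8]1([nH:10]cccc1)=[O:6]>>c1n(nnc1C[N:7]([C@@:5]([OH:3])(Oc1ccccc1)OC(C)(C)C)C(C)C)-c1cc2n(cc(C(=O)NO)c(c2cc1F)=O)C1CC1.[OH:6][c:8]1cccc[n:10]1`.

The forecaster thought of the pyridone as a two-handed shuttle. It reasoned that the ring nitrogen would hand H10 to O3 while O6 would take H7 from N7.

Before we go on with that thought, we read the drawing ourselves. On the left, C5 carries O3, N7, a phenoxy group and a tert-butoxy group. O3 bears a formal negative charge, and N7 bears H7 and a formal positive charge. In the pyridone, N10 bears H10 and C8 bears the carbonyl oxygen O6. On the right, O3 bears the former H10 and O6 bears the former H7. So O3-H10 and H7-O6 form, while N7-H7 and N10-H10 break. As drawn, the step is a proton relay by way of 2-pyridone which converts a zwitterionic tetrahedral adduct into the neutral form.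

Back to the forecaster. In the gas phase it judged O3 to be the strongest base present. It judged the ammonium center to be a fairly good acid. The forecaster expected the partners to be bound tightly to each other, with slight reorganization needed. The forecaster inferred its value for the barrier from that. It expected H10 to reach the very basic O3 first, and that O6 should then pull on H7. The forecaster pictured H7 as partly transferred at the transition state. It expected N7-H7 to be stretched beyond its normal length, with H7 somewhat nearer to N7 than to O6. The forecaster guessed one length for each of these two bonds.

Now we turn to the calculation. Both energies and geometries rest on a neural network potential named OrbMol v2. Barriers count from the minimum at the start of the path, in gas-phase free energy (1 atm, 298 K, low modes after Grimme); in that minimum the molecules form a single complex.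

How large is the barrier? The calculation returns a barrier that comes to 4.1 kcal/mol. The blind forecast of 3.0 kcal/mol for the barrier came out 1.1 kcal/mol too low. Across the step we then have a reaction energy that comes to 0.0 kcal/mol from start to end of the path, the products staying together as one complex. The start is one located arrangement of the partners, in one conformer, which need not be the lowest.

Now the proton that the pyridone gives up. On the left we have N10-H10 of length 1.05 Å at the path's reactant end. Next stand an N10-H10 distance of 1.44 Å at the saddle and an O3-H10 distance of 1.10 Å in the transition structure. On the right we find O3-H10 at 0.99 Å in the path's last minimum.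

A word on the measure we use next: bond orders are Wiberg's, by GFN2-xTB. The two bonds to H10 stand at a bond order of 0.58 for O3-H10 in the transition structure and a bond order of 0.27 for N10-H10. Two carbon-oxygen bonds belong beside them, with a bond order of 1.10 for C5-O3 and a bond order of 1.35 for O6-C8.

That leaves H7. On the left we write down an N7-H7 distance of 1.05 Å at the start of the path. The saddle point gives its two bonds a bond order of 0.61 for N7-H7 at the saddle point and a bond order of 0.26 for H7-O6. For the bond to N7, the same structure has N7-H7 measuring 1.14 Å at the saddle. The guess of 1.22 Å for N7-H7 came out 0.08 Å too long. On the oxygen side stands an H7-O6 distance of 1.40 Å at the transition state. The forecast of 1.33 Å for H7-O6 came out 0.07 Å too short. The potential was built to copy ωB97M-V with def2-TZVPD. To agree with DFT on steps of this kind, the energy of the saddle point was lowered by three tenths of a kcal/mol.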